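`COC[C@@H:5]1[C:3](=O)[CH:6]=[C:9]1OC`

A methoxymethyl group sits on C5, a methoxy group sits on C9, and C3 carries the carbonyl oxygen: `COC[C@@H:5]1[C:3](=O)[CH:6]=[C:9]1OC>>COC/[CH:5]=[C:9](/OC)[CH:6]=[C:3]=O`. The reactant is a ring of four atoms. Its double bond joins C6 and C9, and C5 holds the ring's one saturated carbon. Between the two sides, C3-C5 breaks, C3-C6 rises to a double bond, C9-C5 rises to a double bond and C6-C9 drops to a single bond.

The step drawn here, read from left to right, is an electrocyclic ring opening of a cyclobutenone to a vinylketene.

What should this cost, and what should it return? The forecaster reasoned that breaking a sigma bond would cost energy that conjugation would repay only on the way down. The forecaster expected the methoxy group on C9 to bring the barrier down somewhat. Opening the ring should release energy, but the forecaster judged the ketene a less stable group than the enone it replaces. It expected the open form to lie above the ring in electronic energy.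

How high is the climb? Unless something else is named, an energy here is an electronic energy at ωB97M-V/def2-TZVP on geometries from B3LYP-D3(BJ)/def2-SVP in the gas phase, and a barrier is counted from the reactant at its lowest located minimum. On that footing the opening has to pass a barrier of 26.6 kcal/mol in electronic energy above the reactant at its lowest located minimum at ωB97M-V/def2-TZVP//B3LYP-D3(BJ)/def2-SVP in the gas phase. The blind forecast of 28.0 kcal/mol for the barrier in electronic energy above the reactant at its lowest located minimum at ωB97M-V/def2-TZVP//B3LYP-D3(BJ)/def2-SVP in the gas phase came out 1.4 kcal/mol too high, which counts as a hit.

Does the number stay put when the kind of energy changes? With the zero-point term included, the step shows a barrier of 25.0 kcal/mol in electronic energy with zero-point energy above the reactant at its lowest located minimum at ωB97M-V/def2-TZVP//B3LYP-D3(BJ)/def2-SVP in the gas phase. The enthalpy of activation is the enthalpy difference between the saddle point and the reactant: electronic energy plus zero-point energy, thermal energy and the pressure-volume term. For this opening the calculation has a barrier of 24.9 kcal/mol in enthalpy above the reactant at its lowest located minimum at ωB97M-V/def2-TZVP//B3LYP-D3(BJ)/def2-SVP in the gas phase. Free energy comes next, with a barrier of 25.0 kcal/mol in free energy (harmonic, 1 atm) above the reactant at its lowest located minimum at ωB97M-V/def2-TZVP//B3LYP-D3(BJ)/def2-SVP in the gas phase. The other standard state brings a barrier of 25.0 kcal/mol in free energy (harmonic, 1 M) above the reactant at its lowest located minimum at ωB97M-V/def2-TZVP//B3LYP-D3(BJ)/def2-SVP in the gas phase. A separate treatment of the low modes gives a barrier of 25.0 kcal/mol in free energy (low modes after Grimme, 1 atm) above the reactant at its lowest located minimum at ωB97M-V/def2-TZVP//B3LYP-D3(BJ)/def2-SVP in the gas phase, and its companion in the other standard state is a barrier of 25.0 kcal/mol in free energy (low modes after Grimme, 1 M) above the reactant at its lowest located minimum at ωB97M-V/def2-TZVP//B3LYP-D3(BJ)/def2-SVP in the gas phase. Seen as a shift, going from electronic energy to free energy (low modes after Grimme, 1 M) at B3LYP-D3(BJ)/def2-SVP in the gas phase lowers the barrier, counted from the reactant at its lowest located minimum, by 1.6 kcal/mol.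

From where is the climb counted? The path has a reactant end of its own. Counting from there, the opening shows a barrier of 26.6 kcal/mol in electronic energy above the minimum at the reactant end of the path at ωB97M-V/def2-TZVP//B3LYP-D3(BJ)/def2-SVP in the gas phase.

Where does the step lead? The step has a 7.5 kcal/mol reaction energy in electronic energy between the minima at the two ends of the path at ωB97M-V/def2-TZVP//B3LYP-D3(BJ)/def2-SVP in the gas phase. It also has a 6.6 kcal/mol reaction energy in electronic energy between the minima at the two ends of the path at B3LYP-D3(BJ)/def2-SVP in the gas phase. The step further shows a 2.5 kcal/mol reaction energy in electronic energy between the separate, relaxed molecules of the two sides at ωB97M-V/def2-TZVP//B3LYP-D3(BJ)/def2-SVP in the gas phase. The blind forecast of 5.0 kcal/mol for the reaction energy in electronic energy between the separate, relaxed molecules of the two sides at ωB97M-V/def2-TZVP//B3LYP-D3(BJ)/def2-SVP in the gas phase came out 2.5 kcal/mol too high.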